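How far along its path does the saddle point of the step `FC(F)(F)c1ccc([N:3]=[N+:2]=[N-:1])cc1.CNC(=O)[CH:8]=[CH2:4]>>CNC(=O)[C@H:8]1[N:1]=[N:2][N:3](c2ccc(C(F)(F)F)cc2)[CH2:4]1` lie, and where does that place the step among others of its class?

Which groups sit at the reacting atoms can be read off the drawing. In the azide `[N-:1]=[N+:2]=[N:3]c1ccc(C(F)(F)F)cc1`, N3 is the nitrogen that carries the aryl group. That aryl group is a benzene ring of six carbons, with a trifluoromethyl group on the carbon opposite the one bonded to N3. N2 is the central nitrogen of the chain and carries the formal positive charge. N1 is the terminal nitrogen; it carries the formal negative charge and bears no further group. In the alkene `[CH2:4]=[CH:8]C(=O)NC`, C4 is the methylene end, with two hydrogens and no other substituent. C8 is the other alkene carbon: it holds one hydrogen and the carbonyl carbon of an amide group, whose nitrogen bears one hydrogen and a methyl group. The aryl group thus sits on N3 and the amide group on C8, while N1 and C4 carry neither. The product `CNC(=O)[C@@H:8]1[CH2:4][N:3](c2ccc(C(F)(F)F)cc2)[N:2]=[N:1]1` is drawn with N3 joined to the methylene end C4 and N1 joined to the amide-bearing C8.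

As drawn, from left to right, this step is a 1,3-dipolar cycloaddition of an azide to an alkene.

Two bonds form in this step: N3-C4 and N1-C8. N3-N2 drops to a single bond, and C4-C8 drops to a single bond. No bond breaks. In the product, N1, N2, N3, C4 and C8 make up a five-membered ring of three nitrogens and two carbons, with C4 between N3 and C8. N3 now has three single bonds, to the aryl carbon, N2 and C4. C8 now has four single bonds, to hydrogen, the carbonyl carbon, C4 and N1, and it is drawn as a stereocentre of one configuration. N1 and N2 are joined by a double bond in both drawings. The formal charges of the azide are absent from the drawn product. In the transition state the amide carbonyl group is s-cis to the reacting C4-C8 double bond, and at the saddle point the reacting atoms form a ring of five atoms.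

How far a bond has come means the share that it has made of its change in Wiberg bond order between the path's two ends; energies are electronic, at B3LYP-D3(BJ)/def2-SVP, in the gas phase, counted from the complex of the two partners.

The barrier comes to 19.1 kcal/mol, the reaction energy to -23.0 kcal/mol.

At the saddle point N3-C4 measures 2.10 Å (bond order 0.35) and N1-C8 measures 2.20 Å (bond order 0.32).

35%: so far, on the mean, the two forming bonds have come at the saddle point; over 434 steps of the class, computed alike, the median is 35%, and the middle eight tenths run from 26% to 39%: this step lies inside that span.

Of these steps the half with a reaction energy of -21.0 kcal/mol or under has its saddle points at a median of 34%, the other half at 37%: in this class the bonds have come less far at the saddle points of the more downhill steps; this step is of the more downhill half.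

Three classes computed alike, in the order of their median reaction energies, each with that median and with the median of how far the bonds have come at its saddle points: a 1,3-dipolar cycloaddition of a nitrone to an alkyne, 223 steps: -43.3 kcal/mol, 31%; this step's class, 434 steps: -21.0 kcal/mol, 35%; a [2+2] cycloreversion of a cyclobutanone to a ketene and an alkene, 32 steps: +22.7 kcal/mol, 52%.

A next step of this step's class has 9 points to allow for around the class's median: eight of ten or more of its steps keep within that; less far the more downhill that next step is.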